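Bonds to break in `O=[S@:2]1[CH2:9][CH:1]=[CH:6][C@@H:5](c2ccccc2F)[O:8]1>>O=[S:2]=[O:8].Fc1ccccc1/[CH:5]=[CH:6]/[CH:1]=[CH2:9]`: C9-S2 and C5-O8, and the drawing makes no new bond between atoms that start apart. Reading the left side, the reactant `O=[S@:2]1[CH2:9][CH:1]=[CH:6][C@@H:5](c2ccccc2F)[O:8]1` is a six-membered ring: S2, C9, C1, C6, C5, O8 in turn, with O8 bonded back to S2. S2 also carries a doubly bonded oxygen outside the ring. C9 is a methylene carbon between S2 and C1. C1 and C6 share the one double bond of the ring. C5 stands between C6 and O8 and bears one hydrogen and an ortho-fluorophenyl group. S2 and C5 are both drawn as stereocentres.

On the right side stand two molecules, `O=[S:2]=[O:8]` and `[CH2:9]=[CH:1]/[CH:6]=[CH:5]/c1ccccc1F`. S2 leaves with O8 and the outer oxygen as sulfur dioxide. C9, C1, C6 and C5 stay in one chain, with the aryl ring on C5.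

As drawn, from left to right, this step is a retro-hetero-Diels-Alder loss of sulfur dioxide from a sultine to a diene.

Neighbour count, for my own use: S2 has three neighbours on the left and two on the right, and C5 has four on the left and three on the right. C1-C6 drops to a single bond. C9-C1 rises to a double bond, C6-C5 rises to a double bond, and O8-S2 rises to a double bond. The diene on the right is drawn trans at C6-C5.

Conventions for the numbers below: unless something else is named, an energy here is an electronic energy at B3LYP-D3(BJ)/def2-SVP in the gas phase, and a barrier is counted from the minimum at the reactant end of the path. Also, by bond order is meant the Wiberg bond order in the IAO basis, by charge the IAO charge. The path has a single stage.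

The bonds to watch along the way are C9-S2 and C5-O8. 24% into the stretch of the path in which the bonds change, the electronic energy at B3LYP-D3(BJ)/def2-SVP in the gas phase stands at 12.3 kcal/mol above the minimum at the reactant end of the path; C9-S2 is 2.05 Å long (bond order 0.65), C5-O8 is 1.72 Å long (0.68).

Where does the transition state lie? The transition state lies at 41% of the stretch of the path in which the bonds change.

What do C9-S2 and C5-O8 look like at that place? 41% into the stretch of the path in which the bonds change, the electronic energy at B3LYP-D3(BJ)/def2-SVP in the gas phase stands at 16.3 kcal/mol above the minimum at the reactant end of the path; C9-S2 is 2.18 Å long (bond order 0.48), C5-O8 is 1.96 Å long (0.40).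

How high is that saddle point? The calculation gives a 16.3 kcal/mol barrier in electronic energy above the minimum at the reactant end of the path at B3LYP-D3(BJ)/def2-SVP in the gas phase. Beside it stands a 19.5 kcal/mol barrier in electronic energy above the minimum at the reactant end of the path at ωB97M-V/def2-TZVP//B3LYP-D3(BJ)/def2-SVP in the gas phase.

How far have the bond changes come at the transition state? Judged by how far the bond changes have come at the transition state, 51% on average (under 40% early, over 60% late), the transition state is central; the per cent of the stretch says where it lies on the way, which is another measure. The reacting atoms in the transition state form a ring of six atoms, and its shape is endo.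

Back to C9-S2 and C5-O8 once more. 99% into the stretch of the path in which the bonds change, the electronic energy at B3LYP-D3(BJ)/def2-SVP in the gas phase stands at 6.5 kcal/mol above the minimum at the reactant end of the path; C9-S2 is 2.77 Å long (bond order 0.10), C5-O8 is 2.57 Å long (0.05). At 99% of that stretch the path is not yet at its end: the energy there lies 2.1 kcal/mol above the minimum at the product end of the path. The step comes out with a reaction energy of 4.4 kcal/mol in electronic energy between the minima at the two ends of the path at B3LYP-D3(BJ)/def2-SVP in the gas phase.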